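On the left of `CC(=O)Oc1cccc[c:1]1[O:3]/[C:9](C)=[N:7]/C>>CC(=O)Oc1cccc[c:1]1[N:7](C)[C:9](C)=[O:3]`, the ring carbon C1 carries O3. One ring carbon next to C1 carries an acetoxy group, and the other carries a hydrogen. O3 links C1 to C9. C9 bears a methyl group and is double-bonded to N7, and N7 bears a methyl group of its own.

The step drawn here, read from left to right, is a Chapman rearrangement.

What is each molecule? The left-hand molecule is an aryl imidate, with a benzene ring as its aryl part and O3 as the oxygen of the imidate. The right-hand molecule is an amide and also has a benzene ring with an acetoxy group. In this amide, N7 is the nitrogen, C9 is the carbonyl carbon and O3 is the carbonyl oxygen. C9 carries a methyl group, and N7 carries a methyl group and the aryl ring.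

Which bonds are new and which are gone? C1-N7 forms, as a new bond between the ring and the nitrogen. C1-O3 breaks, and the ring carbon C1 passes from O3 to N7. Within the imidate unit, O3-C9 rises to a double bond and C9-N7 drops to a single bond.

What does each reacting atom have as neighbours on the two sides? O3 has two carbon neighbours on the left, C1 and C9, and one on the right, C9. N7 has two carbon neighbours on the left, C9 and its methyl carbon, and three on the right, C1, C9 and that methyl carbon. On the right, the ring carbon next to C1 bears the acetoxy group, and C1 bears N7.

The two levels differ in how the energy is computed, not in the structures: the geometries are those of B3LYP-D3(BJ)/def2-SVP; all energies are electronic energies in the gas phase; a reaction energy is the difference between the reactant and the product, each at its lowest located minimum.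

This step's reaction energy reads -20.4 kcal/mol at M06-2X/def2-TZVP and -21.6 kcal/mol at ωB97M-V/def2-TZVP; the shift is -1.2 kcal/mol.

In this class, with 151 steps counted, the same change of level shifts the reaction energy by -1.2 kcal/mol in the median, by -1.7 kcal/mol to -0.7 kcal/mol in eight of ten; this step, one of those counted, lies inside that span.

As to a further step of the class, its reaction energy at M06-2X/def2-TZVP less 1.2 kcal/mol stands for the one at ωB97M-V/def2-TZVP, usually to within 0.5 kcal/mol, as far as that span reaches from the median; that margin is on the change of level alone.

On this step -20.4 kcal/mol less 1.2 kcal/mol gives -21.6 kcal/mol, which is the value computed at ωB97M-V/def2-TZVP to the tenth.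

How often such an estimate holds was counted on some computed cases of the class; for further cases it may hold less often.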